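Both reactants, `O=[N+]([O-])c1cccc([C@H:3]2[CH:9]=[CH:2][CH2:8][S@@:1](=O)[O:6]2)c1` and `COc1cccc([C@@H:3]2[CH:9]=[CH:2][CH2:8][S@:1](=O)[O:6]2)c1`, are six-membered rings of C3, C9, C2, C8, S1 and O6, with a double bond drawn between C9 and C2 and a further oxygen on S1. C3 carries a hydrogen and an aryl ring; C8 is a methylene end bonded to S1. In the step, C8-S1 and C3-O6 break, and S1 and O6 leave as sulfur dioxide. The four carbons C3, C9, C2 and C8 end as a diene that carries the aryl ring.

What differs between the two? The group on that aryl ring: a nitro group in the 3-nitrophenyl member, a methoxy group in the 3-methoxyphenyl member. It sits meta to the ring's bond to C3, on no reacting atom and next to none.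

How should so distant a group act on the step? The forecaster reasoned that the polar C3-O6 bond would stretch with positive charge gathering on C3. It reasoned that a meta group could reach C3 by induction alone. The forecaster expected the nitro group to destabilise that charge and make C3-O6 harder to stretch. A methoxy group should leave the benzylic position reasonably able to bear the charge. The forecaster expected the 3-methoxyphenyl member to have the lower barrier and guessed a size for the gap between the members.

Energies are given in electronic energy at ωB97M-V/def2-TZVP//B3LYP-D3(BJ)/def2-SVP in the gas phase, unless something else is named, and a barrier is counted from the reactant at its lowest located minimum. The direction between the members: the blind forecast that the 3-methoxyphenyl member would have the lower barrier holds: the barrier in electronic energy above the reactant at its lowest located minimum at ωB97M-V/def2-TZVP//B3LYP-D3(BJ)/def2-SVP in the gas phase for the 3-methoxyphenyl member, 19.4 kcal/mol, is lower than that for the 3-nitrophenyl member, 20.7 kcal/mol. The blind forecast of 1.5 kcal/mol for the gap by which the 3-methoxyphenyl member would lie below the other, both barriers taken in electronic energy above the reactant at its lowest located minimum at ωB97M-V/def2-TZVP//B3LYP-D3(BJ)/def2-SVP in the gas phase, came out 0.2 kcal/mol too large, which counts as a hit. Read from one member to the other, the barrier in electronic energy above the reactant at its lowest located minimum at ωB97M-V/def2-TZVP//B3LYP-D3(BJ)/def2-SVP in the gas phase of the 3-methoxyphenyl member lies 1.3 kcal/mol below that of the 3-nitrophenyl member.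

What do the two transition states look like? In each member the reacting atoms form a ring of six atoms, endo. The aryl ring stands on C3, the carbon of C3-O6. The question then goes to that bond, to C8-S1 at the other end of the ring, and to the charges on C8, C3, O6 and S1. By bond order is meant the Wiberg bond order in the IAO basis, by charge the IAO charge, at B3LYP-D3(BJ)/def2-SVP. The two members are about the same in the C8-S1 distance, the C3-O6 distance, the charge on C8, the charge on C3, the charge on O6 and the charge on S1, all at the transition state.

Where does the saddle point lie along the path? The transition state is central in both members.

And where does the step end? It ends in the diene and sulfur dioxide, and the reaction energy in electronic energy between the separate, relaxed molecules of the two sides at ωB97M-V/def2-TZVP//B3LYP-D3(BJ)/def2-SVP in the gas phase for the 3-nitrophenyl member, 5.5 kcal/mol, and that for the 3-methoxyphenyl member, 5.2 kcal/mol, are about the same.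

Back to the barriers, now on the geometry's own level: the barrier in electronic energy above the reactant at its lowest located minimum at B3LYP-D3(BJ)/def2-SVP in the gas phase for the 3-methoxyphenyl member, 16.1 kcal/mol, is lower than that for the 3-nitrophenyl member, 17.2 kcal/mol.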